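Start with the drawing: `COC(=O)[N:5]=[S@:6](C)[CH2:7][CH:8]=[CH2:2]>>COC(=O)[N:5]([CH2:2][CH:8]=[CH2:7])[S:6]C`. N5 carries the ester group and is doubly bonded to S6. S6 carries a methyl group and the allyl chain through C7. C8 is the middle carbon of that chain, and C2 is its terminal alkene carbon. N5 and C2 are apart in the reactant, and the product has them joined. As drawn, C2-N5 forms and C7-S6 breaks, while C8-C7 rises to a double bond and C2-C8 and N5-S6 each drop to a single bond. S6 stays on N5, and the methyl group stays on S6.

The step drawn here, read from left to right, is a [2,3] rearrangement of an allyl sulfilimine to an N-allyl sulfenamide.

The forecaster reasoned that no intermediate was possible because the two changes were coupled through the allyl fragment. It expected a single transition state on a path of one stage. The forecaster reasoned that the step should run clearly downhill, since a strong carbon-nitrogen single bond would form. It expected an early transition state from that, with C2-N5 still long. The forecaster pictured sulfur as a soft leaving group with a weak bond to the allylic carbon. It expected C7-S6 to lengthen first and to be further along at the transition state than C2-N5, which would complete after the saddle. The forecaster guessed a barrier height from that good leaving group and a nucleophilic nitrogen.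

Now to the calculation. What follows is electronic energy at B3LYP-D3(BJ)/def2-SVP in the gas phase wherever nothing else is named, with each barrier counted from the minimum at the reactant end of the path. Charges are IAO charges and bond orders are Wiberg bond orders in the IAO basis.

The bonds to watch are C2-N5 and C7-S6: at 2% of the stretch of the path in which the bonds change the electronic energy at B3LYP-D3(BJ)/def2-SVP in the gas phase is 5.6 kcal/mol above the minimum at the reactant end of the path, with C2-N5 at 2.72 Å (bond order 0.06), C7-S6 at 1.97 Å (0.76).

Where does the transition state lie? The transition state comes at 36% of the stretch of the path in which the bonds change. As for the position of the saddle, the blind forecast that the transition state would be early holds: the two forming and breaking bonds have made 32% of their change in bond order at the transition state, on average: by that measure (under 40% early, over 60% late) it is early; where it lies on the way, in per cent of the stretch, is another measure.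

For the height of the climb the calculation gives a barrier in electronic energy above the minimum at the reactant end of the path at ωB97M-V/def2-TZVP//B3LYP-D3(BJ)/def2-SVP in the gas phase that comes to 18.8 kcal/mol. Alongside it stands a barrier in electronic energy above the minimum at the reactant end of the path at B3LYP-D3(BJ)/def2-SVP in the gas phase that comes to 9.6 kcal/mol. The blind forecast of 18.0 kcal/mol for the barrier in electronic energy above the minimum at the reactant end of the path at B3LYP-D3(BJ)/def2-SVP in the gas phase came out 8.4 kcal/mol too high.

Do C7-S6 and C2-N5 change together or one after the other? At the transition state, C7-S6 is further along than C2-N5. C7-S6 reaches half of its change at 43% of the stretch of the path in which the bonds change. C2-N5 reaches half of its change at 59% of that stretch. The blind forecast that C7-S6 would change before C2-N5 along the path has the numbers leaning its way: they put C7-S6 ahead, though not by enough on every measure for a firm call.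

Back to C2-N5 and C7-S6: at 49% of the stretch of the path in which the bonds change the electronic energy at B3LYP-D3(BJ)/def2-SVP in the gas phase is 8.4 kcal/mol above the minimum at the reactant end of the path, with C2-N5 at 2.19 Å (bond order 0.36), C7-S6 at 2.43 Å (0.36). At 49% of that stretch the path is not yet at its end: the energy there lies 38.9 kcal/mol above the minimum at the product end of the path. The calculation puts the step at a reaction energy in electronic energy between the minima at the two ends of the path at B3LYP-D3(BJ)/def2-SVP in the gas phase that comes to -30.5 kcal/mol. The blind forecast that the path would run in one stage holds: the path runs in one stage. Oxidised sulfur needs a larger basis than def2-SVP. On the same geometries the more reliable ωB97M-V/def2-TZVP gives this step a reaction energy of -23.1 kcal/mol.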